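`CC[C@@H:4]([CH:5]=[CH2:6])[O:7][C:3](C)=[CH2:1]`

Six atoms make up the ring in which everything happens: C1, C3, O7, C4, C5 and C6. In the starting ether `CC[C@@H:4]([CH:5]=[CH2:6])[O:7][C:3](C)=[CH2:1]` five of the six links of that ring are already there, running from the methylene end C1 through C3 and O7 to C4, and on through C5 to the other methylene end C6. The missing link is C1-C6, the new bond. Across the ring from it, O7-C4 breaks. The other four bonds trade places: C3-O7 rises to a double bond, C4-C5 rises to a double bond, C1-C3 drops to a single bond, and C5-C6 drops to a single bond. What comes out is the open-chain ketone `CC/[CH:4]=[CH:5]/[CH2:6][CH2:1][C:3](C)=[O:7]`. At the saddle point the ring of six reacting atoms takes a chair shape.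

For anyone planning to use this step, the question is how high the hill is. That question splits at once. Which kind of energy is meant? And from which starting point is the height counted?

One convention has to be fixed at the outset: what follows is electronic energy at ωB97M-V/def2-TZVP on geometries from B3LYP-D3(BJ)/def2-SVP in the gas phase wherever nothing else is named, with each barrier counted from the reactant at its lowest located minimum. For the chair saddle point the calculation gives a barrier in electronic energy above the reactant at its lowest located minimum at ωB97M-V/def2-TZVP//B3LYP-D3(BJ)/def2-SVP in the gas phase that comes to 30.8 kcal/mol.

Now the kinds of energy, one after another. As for the vibrations at rest, going from electronic energy to electronic energy with zero-point energy at B3LYP-D3(BJ)/def2-SVP in the gas phase lowers the barrier, counted from the reactant at its lowest located minimum, by 1.1 kcal/mol. With the thermal terms included, going from electronic energy to enthalpy at B3LYP-D3(BJ)/def2-SVP in the gas phase lowers the barrier, counted from the reactant at its lowest located minimum, by 1.5 kcal/mol. On the next rung, going from electronic energy to free energy (harmonic, 1 atm) at B3LYP-D3(BJ)/def2-SVP in the gas phase moves the barrier, counted from the reactant at its lowest located minimum, by 0.3 kcal/mol, which counts as about the same. The standard state for dissolved species is an agreed reference concentration, which takes the place of the reference pressure used for a gas. With that reference concentration, the same saddle point has a barrier in free energy (harmonic, 1 M) above the reactant at its lowest located minimum at ωB97M-V/def2-TZVP//B3LYP-D3(BJ)/def2-SVP in the gas phase that comes to 30.5 kcal/mol.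

What remains on this ladder is how the soft vibrations are handled. With them treated separately, the chair saddle point stands at a barrier in free energy (low modes after Grimme, 1 atm) above the reactant at its lowest located minimum at ωB97M-V/def2-TZVP//B3LYP-D3(BJ)/def2-SVP in the gas phase that comes to 30.2 kcal/mol.

Then the starting point. The path traced back from the saddle point ends in a minimum of its own, and counting from there the computed value is a barrier in electronic energy above the minimum at the reactant end of the path at ωB97M-V/def2-TZVP//B3LYP-D3(BJ)/def2-SVP in the gas phase that comes to 27.8 kcal/mol.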